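At the reactant end of the path the two partners carry the bonds drawn on the left of the arrow. The whole step reads `FC(F)[C:9]#[N+:4][CH2-:5].C/[N:1]=[CH:2]/CC(F)(F)F>>C[N:1]1[CH2:5][N:4]=[C:9](C(F)F)[C@@H:2]1CC(F)(F)F`. As drawn, from left to right, this step is a 1,3-dipolar cycloaddition of a nitrile ylide to an imine.

In the nitrile ylide, C9 carries a difluoromethyl group and is triply bonded to N4, which bears the formal positive charge. N4 is joined to C5, a methylene end with the formal negative charge. In the imine, N1 carries a methyl group and is double-bonded to C2, which carries a hydrogen and a trifluoroethyl group. Read off the drawing, the nitrile ylide brings the three-atom unit C9, N4 and C5, and the imine brings the two-atom unit N1 and C2. Two bonds form: C9-C2 joins the carbon end of the ylide to the imine carbon, and C5-N1 joins the methylene end to the imine nitrogen. C2-N1 drops to a single bond. The drawn product holds a five-membered ring. In that ring N4 is double-bonded to C9, and the formal charges of the ylide are gone.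

The drawing leaves open where the transition state lies on the path and how high it stands. Throughout this discussion, bond orders are Wiberg bond orders in the IAO basis and charges are IAO charges. The energies along the path need a convention as well: unless something else is named, an energy here is an electronic energy at B3LYP-D3(BJ)/def2-SVP in the gas phase and a barrier is counted from the complex of the two partners.

Attention goes to the atom pairs C9 with C2 and C5 with N1: once 2% of the stretch of the path in which the bonds change lies behind, the electronic energy at B3LYP-D3(BJ)/def2-SVP in the gas phase has come to 8.4 kcal/mol above the complex of the two partners; C9-C2 measures 2.62 Å (bond order 0.07), C5-N1 measures 2.82 Å (0.05).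

Where does the transition state lie? The transition state comes at 40% of the stretch of the path in which the bonds change. How high does the path stand at that point? The saddle point carries a 12.9 kcal/mol barrier in electronic energy above the complex of the two partners at B3LYP-D3(BJ)/def2-SVP in the gas phase. Beside it stands a 12.5 kcal/mol barrier in electronic energy above the complex of the two partners at ωB97M-V/def2-TZVP//B3LYP-D3(BJ)/def2-SVP in the gas phase.

How far have the two forming bonds come at the transition state? Early or late is judged here by the bond orders: on average the two forming bonds have come 25% of their way at the transition state (early under 40%, late over 60%), which makes it early; the place on the way, in per cent of the stretch, is a second measure. The path runs in one stage.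

Then C9-C2 and C5-N1 are the bonds to read again: once 75% of the stretch of the path in which the bonds change lies behind, the electronic energy at B3LYP-D3(BJ)/def2-SVP in the gas phase has come to 8.7 kcal/mol below the complex of the two partners; C9-C2 measures 1.99 Å (bond order 0.70), C5-N1 measures 1.78 Å (0.79).

From the point at 75% of that stretch the energy has 46.9 kcal/mol yet to fall to the minimum at the product end of the path. For the step as a whole, the calculation finds a -55.6 kcal/mol reaction energy in electronic energy between the minima at the two ends of the path at B3LYP-D3(BJ)/def2-SVP in the gas phase.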